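Question: for the addition of `C[N:2]=[O:7]` to `O=C[c:4]1[cH:3][cH:5]o[cH:6]1`, state which bonds change, and how the barrier depends on the level at which it is evaluated.

Answer. Two bonds have to be made: C5-N2 forms and C6-O7 forms. No bond is broken outright. The labelled equation is `O=C[c:4]1[cH:3][cH:5]o[cH:6]1.C[N:2]=[O:7]>>C[N:2]1[C@H:5]2O[C@H:6]([C:4](C=O)=[CH:3]2)[O:7]1`. In the furan `O=C[c:4]1[cH:3][cH:5]o[cH:6]1`, C5 and C6 are the two ring carbons next to the ring oxygen; C3 is joined to C5, and C4, which carries the formyl group, is joined to C6. In `C[N:2]=[O:7]`, N2 bears the methyl group and is doubly bonded to O7. The remaining bonds adjust as the drawn structures show. C5-C3 drops to a single bond, C4-C6 drops to a single bond, and N2-O7 drops to a single bond. C3-C4 rises to a double bond. The product `C[N:2]1[C@H:5]2O[C@H:6]([C:4](C=O)=[CH:3]2)[O:7]1` is bicyclic, with the former furan oxygen bridging C5 and C6.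

At the saddle point the reacting atoms N2, C5, C3, C4, C6 and O7 form a ring of six atoms, and the arrangement is exo.

The saddle point and the minima on both sides were optimised at one level only, and every other level is a single point on those geometries. As for the convention, the level is B3LYP-D3(BJ)/def2-SVP in the gas phase and the energies are given in electronic energy, unless something else is named; a barrier is counted from the separated molecules.

What is open? By how much does the barrier differ when the energy is taken at one of the other levels? And how high is it at each of them?

The shifts are taken from the level of the geometries, one target level at a time. For the M06-2X pair, going from B3LYP-D3(BJ)/def2-SVP to M06-2X/6-31G(d)//B3LYP-D3(BJ)/def2-SVP, in electronic energy in the gas phase, raises the barrier, counted from the separated molecules, by 2.6 kcal/mol. With the triple-zeta basis set, going from B3LYP-D3(BJ)/def2-SVP to M06-2X/def2-TZVP//B3LYP-D3(BJ)/def2-SVP, in electronic energy in the gas phase, raises the barrier, counted from the separated molecules, by 6.4 kcal/mol. Next, going from B3LYP-D3(BJ)/def2-SVP to ωB97M-V/def2-TZVP//B3LYP-D3(BJ)/def2-SVP, in electronic energy in the gas phase, raises the barrier, counted from the separated molecules, by 5.7 kcal/mol. Finally, going from B3LYP-D3(BJ)/def2-SVP to ωB97X-D/def2-SVP//B3LYP-D3(BJ)/def2-SVP, in electronic energy in the gas phase, raises the barrier, counted from the separated molecules, by 3.8 kcal/mol.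

Now the barriers themselves. The starting value is a barrier of 18.4 kcal/mol in electronic energy above the separated molecules at B3LYP-D3(BJ)/def2-SVP in the gas phase. Keeping this functional with the other small basis set, the calculation finds a barrier of 17.4 kcal/mol in electronic energy above the separated molecules at B3LYP-D3(BJ)/6-31G(d)//B3LYP-D3(BJ)/def2-SVP in the gas phase. The single points then yield a barrier of 21.1 kcal/mol in electronic energy above the separated molecules at M06-2X/6-31G(d)//B3LYP-D3(BJ)/def2-SVP in the gas phase. Beside it stands a barrier of 24.8 kcal/mol in electronic energy above the separated molecules at M06-2X/def2-TZVP//B3LYP-D3(BJ)/def2-SVP in the gas phase. The two remaining entries are a barrier of 24.1 kcal/mol in electronic energy above the separated molecules at ωB97M-V/def2-TZVP//B3LYP-D3(BJ)/def2-SVP in the gas phase and a barrier of 22.3 kcal/mol in electronic energy above the separated molecules at ωB97X-D/def2-SVP//B3LYP-D3(BJ)/def2-SVP in the gas phase.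

How does the product lie relative to the two reactants? On the optimised minima the result is a -3.0 kcal/mol reaction energy in electronic energy between the separate, relaxed molecules of the two sides at B3LYP-D3(BJ)/def2-SVP in the gas phase. The M06-2X single points come to a -9.6 kcal/mol reaction energy in electronic energy between the separate, relaxed molecules of the two sides at M06-2X/6-31G(d)//B3LYP-D3(BJ)/def2-SVP in the gas phase and a -5.4 kcal/mol reaction energy in electronic energy between the separate, relaxed molecules of the two sides at M06-2X/def2-TZVP//B3LYP-D3(BJ)/def2-SVP in the gas phase.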